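Question: for the rearrangement `C/[CH:6]=[CH:2]/[CH2:7][O:5]/[CH:4]=[CH:3]/Br>>C[C@@H:6]([CH:2]=[CH2:7])[C@@H:3](Br)[CH:4]=[O:5]`, follow the changing bonds along the computed path and say where the barrier stands and in which order the two sigma bonds change.

The reacting atoms form a ring of six at the transition state: C3, C4, O5, C7, C2 and C6, arranged as a chair. In the reactant `C/[CH:6]=[CH:2]/[CH2:7][O:5]/[CH:4]=[CH:3]/Br` these six atoms are an open chain. C3 carries the bromine and is doubly bonded to C4. C4 is bonded to the ether oxygen O5, and O5 holds the methylene carbon C7. C7 is bonded to C2, and C2 is doubly bonded to C6, the carbon that carries the methyl group. The two ends of this chain are C3 and C6, and between them there is no bond in the reactant.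

In the product `C[C@@H:6]([CH:2]=[CH2:7])[C@@H:3](Br)[CH:4]=[O:5]` the pattern has moved by one position around the ring. C3-C6 forms. O5-C7 breaks. C4-O5 rises to a double bond and gives the aldehyde group, and C7-C2 rises to a double bond and gives the vinyl group. C3-C4 drops to a single bond, and C2-C6 drops to a single bond. C3 and C6 both become stereocentres in the product.

Three things are open. How high is the barrier? Where on the path does the transition state lie? Do the carbon-carbon bond and the carbon-oxygen bond change side by side, or one after the other?

Two conventions are needed to follow the path. On the energies: energies are given in electronic energy at B3LYP-D3(BJ)/def2-SVP in the gas phase, unless something else is named, and a barrier is counted from the minimum at the reactant end of the path. On the bonds: by bond order is meant the Wiberg bond order in the IAO basis.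

The place to look on the way up is the pair of sigma bonds, the distance between the chain ends C3 and C6 and the link from O5 to C7. On the climb, 26% into the stretch of the path in which the bonds change, the electronic energy at B3LYP-D3(BJ)/def2-SVP in the gas phase stands at 20.1 kcal/mol above the minimum at the reactant end of the path; C3-C6 is 2.54 Å long (bond order 0.14), O5-C7 is 1.81 Å long (0.58).

The next thing to locate is the top of the path. According to the calculation, the transition state lies at 41% of the stretch of the path in which the bonds change. The climb to it comes out as a barrier of 22.6 kcal/mol in electronic energy above the minimum at the reactant end of the path at B3LYP-D3(BJ)/def2-SVP in the gas phase. A single-point energy on the same geometries yields a barrier of 28.8 kcal/mol in electronic energy above the minimum at the reactant end of the path at ωB97M-V/def2-TZVP//B3LYP-D3(BJ)/def2-SVP in the gas phase.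

Which of the two sigma bonds has the lead? As for the sequence, along the path C3-C6 lags behind O5-C7.

What remains is the product end, where the same two atom pairs are to be read once again, now beside the energy relative to the starting minimum. There, 97% into the stretch of the path in which the bonds change, the electronic energy at B3LYP-D3(BJ)/def2-SVP in the gas phase stands at 3.8 kcal/mol below the minimum at the reactant end of the path; C3-C6 is 1.68 Å long (bond order 0.89), O5-C7 is 2.47 Å long (0.03).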